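The groups on and beside the reacting atoms can be read from the reaction as drawn, `O=c1o[cH:1][cH:8][cH:2][cH:9]1.COC(=O)[C:4]#[C:3]C(F)(F)F>>COC(=O)[C:4]1=[C:3](C(F)(F)F)[C@H:1]2OC(=O)[C@@H:9]1[CH:2]=[CH:8]2`. The step drawn here, read from left to right, is a Diels-Alder reaction of a 2-pyrone with an alkyne. The pyrone is a six-membered ring of five carbons and one oxygen, and one of those carbons is the carbonyl carbon of a lactone. C1 is bonded to the ring oxygen and C9 to the carbonyl carbon, while C8 and C2 lie between them; each of these four carbons carries one hydrogen. The alkyne has a different group at each end: C4 bears a methyl ester group and C3 a trifluoromethyl group. Neither alkyne carbon carries a hydrogen. The product is one bicyclic molecule. C9-C4 and C1-C3 are its two new bonds, and no bond is lost outright. C4-C3, triple in the alkyne, drops to a double bond. In the pyrone as drawn, C8-C1 and C9-C2 are double bonds and C2-C8 is a single bond. On the product side, C8-C1 and C9-C2 each drop to a single bond, and C2-C8 rises to a double bond. The product holds a six-membered ring made of carbons alone. C1 and C9 are its bridgeheads, and three bridges of two atoms each join them: C3 and C4, C8 and C2, and the ring oxygen with the carbonyl carbon. Each bridgehead is drawn as a stereocentre. Both levels are run on one set of geometries, from B3LYP-D3(BJ)/def2-SVP; electronic energies in the gas phase are used throughout; by reaction energy is meant the difference between the separate, relaxed molecules of the two sides. From B3LYP-D3(BJ)/def2-SVP to ωB97M-V/def2-TZVP this step's reaction energy goes from -45.2 kcal/mol to -47.4 kcal/mol: a shift of -2.2 kcal/mol. For this class (389 counted steps), the shift has its median at -2.1 kcal/mol; -3.2 kcal/mol to -1.2 kcal/mol holds eight of ten; among those counted, this step lies inside that span. For a further step in this class, take 2.1 kcal/mol off the value at B3LYP-D3(BJ)/def2-SVP, and the result estimates its reaction energy at ωB97M-V/def2-TZVP; the margin is 1.1 kcal/mol, that span's farthest reach from its median; what the margin covers is the shift's spread among the counted steps, not the error of either level. Worked on this step, -45.2 kcal/mol less 2.1 kcal/mol makes -47.3 kcal/mol, where ωB97M-V/def2-TZVP gives -47.4 kcal/mol, 0.1 kcal/mol away, inside the margin.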